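On the alkene side of `[CH2:1]=[N+:9]=[N-:2].C/[CH:3]=[CH:5]/Sc1ccccc1>>C[C@H:3]1[N:2]=[N:9][CH2:1][C@@H:5]1Sc1ccccc1`, C5 carries a phenylthio group through its sulfur atom and C3 carries a methyl group, each beside one hydrogen, and the two substituents stand trans across the double bond. As drawn, from left to right, this step is a 1,3-dipolar cycloaddition of a diazo compound to an alkene. The diazo partner, `[CH2:1]=[N+:9]=[N-:2]`, is diazomethane: C1 is a methylene end with two hydrogens, doubly bonded to the central N9, which carries the formal positive charge, and the terminal N2 carries the formal negative charge. The alkene partner, `C/[CH:3]=[CH:5]/Sc1ccccc1`, holds a phenyl ring on its sulfur atom, and neither that ring nor the link from sulfur to C5 changes as drawn. Two bonds form. C1-C5 joins the methylene carbon to the alkene carbon that bears sulfur. N2-C3 joins the terminal nitrogen to the alkene carbon that bears the methyl group. C1-N9 drops to a single bond, and C5-C3 drops to a single bond. N9-N2 is drawn as a double bond on each side of the arrow. The product, `C[C@H:3]1[N:2]=[N:9][CH2:1][C@@H:5]1Sc1ccccc1`, is a neutral molecule with a new five-membered ring, in which the two nitrogen atoms stand next to each other and carry no formal charge. In that ring, C1 is a methylene group, C3 bears the methyl group and one hydrogen, and C5 bears the phenylthio group and one hydrogen, which makes C3 and C5 stereocentres. Counted from the separated molecules: electronic energies, gas phase, geometries from B3LYP-D3(BJ)/def2-SVP throughout. 18.3 kcal/mol at M06-2X/def2-TZVP, 16.7 kcal/mol at ωB97M-V/def2-TZVP: this step's barrier moves by -1.6 kcal/mol between the two. In its class, 633 steps computed alike, the same change comes to -1.5 kcal/mol in the median and to between -2.0 kcal/mol and -0.9 kcal/mol in eight of ten: this step lies inside that span. For a next step of this class computed alike: add the class's median to the barrier at M06-2X/def2-TZVP and allow for 0.6 kcal/mol: so near the sum came to the barrier at ωB97M-V/def2-TZVP in eight of ten or more of these steps. For this step the sum is 16.8 kcal/mol and the barrier at ωB97M-V/def2-TZVP 16.7 kcal/mol: 0.1 kcal/mol apart, within the allowance.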